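The forecaster thought of the central carbon of the ketene at the sight of these two molecules. The drawing in front of it was this: `FC(F)(F)[C:9]([CH:4]=[C:1]=[O:5])=[O:8].FC(F)[CH:2]=[O:7]>>FC(F)[C@@H:2]1[O:8][C:9](C(F)(F)F)=[CH:4][C:1](=[O:5])[O:7]1`. As drawn, from left to right, this step is a [4+2] cycloaddition of an alpha-oxoketene with a carbonyl compound to a 1,3-dioxin-4-one. Partner A is `[O:5]=[C:1]=[CH:4][C:9](=[O:8])C(F)(F)F`, which bears C1, C4, O5, O8 and C9, and partner B is `[O:7]=[CH:2]C(F)F`, which bears C2 and O7.

Read the drawing atom by atom. In partner A, C9 carries the trifluoromethyl group and the carbonyl oxygen O8, C4 is the one carbon that links C9 to C1, and C1 carries O5. In partner B, C2 carries the difluoromethyl group and a double bond to O7. Two bonds form: O8-C2 joins one end of partner A to the carbon of partner B, and C1-O7 joins the other end to the oxygen of partner B. The product holds a six-membered ring. The ring runs through O8, C9, C4, C1, O7 and C2. On the way there O8-C9, C4-C1 and C2-O7 each drop to a single bond, and C9-C4 rises to a double bond.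

From these structures the forecaster reasoned that C1 would be strongly electrophilic. It reasoned that the trifluoroacetyl group would pull further density out of the system and make C1 an even better acceptor. The forecaster judged the aldehyde oxygen O7 to be the natural nucleophile. It expected C1-O7 to lead, so that this bond should already be short at the transition state. O8 was thought to be a poor nucleophile, so O8-C2 should lag as a long contact. The forecaster reasoned that C2 would matter only once charge had built up on O8 through the forming C1-O7 bond. For the height of the barrier, the forecaster assumed that partner A would already be in the arrangement it needs. It reasoned that the two fluorinated groups would pull the rate in opposite directions, and it guessed a barrier above the complex on those grounds. With one bond largely formed and the other hardly started, the forecaster judged the transition state central.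

Now the calculated structure. Take C1-O7 to begin with. The optimised structure has a C1-O7 distance of 2.03 Å at the transition state. The forecast of 1.75 Å for C1-O7 is 0.28 Å shorter than the calculated value. Across the ring, the same structure has an O8-C2 distance of 2.07 Å. The forecast of 2.35 Å for O8-C2 is 0.28 Å longer than the calculated value. Once the ring is finished, the calculation has a C1-O7 distance of 1.39 Å at the product end of the path and an O8-C2 distance of 1.42 Å.

How much of each new bond is there at the saddle point? Bond orders are Wiberg bond orders in the IAO basis and charges are IAO charges, at B3LYP-D3(BJ)/def2-SVP. The two new bonds carry a bond order of 0.23 for O8-C2 at the transition state and a bond order of 0.24 for C1-O7. O8-C2 stands at 25% of its change in bond order, and C1-O7 stands at 24% of its change in bond order. The two forming bonds have made 24% of their change in bond order on average. O8-C2 and C1-O7 are about equally far along at the transition state, with a synchronicity of 0.98 at the transition state. The blind forecast that the transition state would be central does not hold: the transition state is early.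

What of the other bonds around the ring? Inside partner A the calculation has a bond order of 1.30 for C9-C4 at the transition state, a bond order of 1.57 for O8-C9 and a bond order of 1.37 for C4-C1. Next to these stand a bond order of 2.11 for O5-C1 in partner A and a bond order of 1.68 for C2-O7 in partner B. Along the path O8-C2 and C1-O7 change together, and along the path the bonds change in one stage.

Energies come next. Unless something else is named, an energy here is an electronic energy at ωB97M-V/def2-TZVP on geometries from B3LYP-D3(BJ)/def2-SVP in the gas phase, and a barrier is counted from the complex of the two partners. How much does it cost to bring each partner into its shape at the saddle point? The electronic distortion energy of partner A at B3LYP-D3(BJ)/def2-SVP in the gas phase, 12.5 kcal/mol, is larger than that of partner B, 5.9 kcal/mol. In that shape the two partners meet with an electronic interaction energy of -23.4 kcal/mol between the two distorted partners at the transition state at B3LYP-D3(BJ)/def2-SVP in the gas phase. The whole step comes with a reaction energy of -24.5 kcal/mol in electronic energy between the minima at the two ends of the path at ωB97M-V/def2-TZVP//B3LYP-D3(BJ)/def2-SVP in the gas phase. The climb itself comes out as a 7.9 kcal/mol barrier in electronic energy above the complex of the two partners at ωB97M-V/def2-TZVP//B3LYP-D3(BJ)/def2-SVP in the gas phase. The blind forecast of 12.0 kcal/mol for the barrier in electronic energy above the complex of the two partners at ωB97M-V/def2-TZVP//B3LYP-D3(BJ)/def2-SVP in the gas phase lies 4.1 kcal/mol over the calculated value.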